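`C[SiH:2](C)[C:9](c1ccccc1)=[O:3]`

Two methyl groups and one hydrogen sit on the silicon atom Si2 of the reactant, and the neighbouring carbon C9 bears a phenyl ring and a doubly bonded oxygen, O3: `C[SiH:2](C)[C:9](c1ccccc1)=[O:3]>>C[SiH:2](C)[O:3][C:9]c1ccccc1`. The step drawn here, read from left to right, is a 1,2-shift of silicon from carbon to oxygen in an acylsilane. The reactant is a neutral molecule in which C9 is a carbonyl carbon with three neighbours, namely Si2, O3 and a ring carbon of the phenyl group, while O3 is terminal and bonded to C9 alone. Si2 and O3 share no bond in the reactant, and C9 is the one atom between them. Two bonds at silicon change: Si2-O3 forms and Si2-C9 breaks. C9-O3 drops to a single bond. In the product `C[SiH:2](C)[O:3][C:9]c1ccccc1`, which carries no formal charge, O3 bridges Si2 and C9, and C9 has two neighbours, O3 and the phenyl ring, with no hydrogen on it. Si2 now bears O3 in place of C9. Both barriers are electronic energies in the gas phase, counted from the reactant at its lowest located minimum, on geometries from B3LYP-D3(BJ)/def2-SVP. This step's barrier reads 34.3 kcal/mol at B3LYP/def2-SVP and 36.0 kcal/mol at B3LYP-D3(BJ)/def2-SVP, a move by +1.7 kcal/mol. The 87 steps of its class computed alike show +1.4 kcal/mol in the median for that change, eight of ten between +0.6 kcal/mol and +2.0 kcal/mol: this step lies inside that span. The barrier at B3LYP-D3(BJ)/def2-SVP of a next step computed alike is estimated by its barrier at B3LYP/def2-SVP with the class's median added, give or take 0.8 kcal/mol: in the class itself that held for eight of ten or more of the steps. Left as it stands, this step's 34.3 kcal/mol at B3LYP/def2-SVP lies 1.7 kcal/mol from its barrier at B3LYP-D3(BJ)/def2-SVP; the class's median added gives a sum of 35.7 kcal/mol, 0.3 kcal/mol away: within the allowance. This step is not among the 87 steps counted.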